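`CC(C)[C:5]([C-:8](C#N)[N+:2](C)=[CH2:1])=[O:9]`

A cyano group sits on C8, a methyl group on N2 and an isopropyl group on C5 in the step `CC(C)[C:5]([C-:8](C#N)[N+:2](C)=[CH2:1])=[O:9]>>CC(C)[C:5]1=[C:8](C#N)[N:2](C)[CH2:1][O:9]1`. The step drawn here, read from left to right, is a ring closure of an acyl azomethine ylide to a 4-oxazoline. The reactant is an open chain in which C1 is a methylene end, joined by a double bond to N2. N2 bears a formal positive charge, and C8, bonded to N2, bears a formal negative charge. C8 is also bonded to the carbonyl carbon C5, which holds O9 by a double bond. The product is a five-membered ring of O9, C1, N2, C8 and C5, and it carries no formal charge; N2 there is bonded to three carbons and O9 to two. The one bond that forms is C1-O9, which joins the methylene end to the carbonyl oxygen and closes the ring. N2-C1 drops to a single bond, and C5-O9 drops to a single bond. C8-C5 rises to a double bond between the carbons that bear the cyano and isopropyl groups. A solvent model enters by single points alone, on the geometries optimised in the gas phase; a barrier is counted from the reactant at its lowest located minimum; one level serves throughout, B3LYP-D3(BJ)/def2-SVP, and the energies are electronic. This step has a barrier of 10.6 kcal/mol in the gas phase and one of 11.3 kcal/mol in a conductor-like polarizable continuum model of acetonitrile, a shift of +0.7 kcal/mol with the change of medium. In the class as counted, 43 steps, this change of medium moves the barrier by +1.2 kcal/mol in the median; +0.4 kcal/mol to +2.0 kcal/mol covers eight of ten steps; this step, itself counted, lies within that span. When a further step of the class is taken up, the estimate of the barrier in the conductor-like model of acetonitrile is the value in the gas phase plus 1.2 kcal/mol; the margin on that is 0.8 kcal/mol (so far does the span reach from its median); the margin is as wide as the shift scatters in the class and says nothing of a model's accuracy; the margin of this class is larger than half of its median shift (0.8 kcal/mol against 1.2 kcal/mol): in eight of ten counted steps the barrier shifts the same way, by +0.4 kcal/mol at one end and +2.0 kcal/mol at the other. Worked through for this step, 10.6 kcal/mol plus 1.2 kcal/mol equals 11.8 kcal/mol; the barrier computed in the conductor-like model of acetonitrile is 11.3 kcal/mol, so that 0.5 kcal/mol lies between the two, inside the margin; had nothing been added, 0.7 kcal/mol would lie between the two.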